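In the step `Cc1cc(c(SC[CH:4]n2c(n3n([C@@H](C=CC3)C(=O)NC[C@H]3CC[C@@H](CC3)N)c2=O)=O)cc1)C.C([CH:9]=[CH2:8])#N>>Cc1c(SC[C@H:4](n2c(n3n(CC=C[C@H]3C(=O)NC[C@H]3CC[C@@H](CC3)N)c2=O)=O)[CH2:8][CH:9]C#N)ccc(c1)C`, C4 carries one hydrogen, a ring nitrogen set between two carbonyl groups, and a methylene group bonded to the sulfur of an arylthio group. The other reacting atoms belong to the acrylonitrile: C8 is its terminal methylene carbon, and C9 bears one hydrogen and the cyano group. The drawing gives C4 an unpaired electron on the left and C9 one on the right.

The step is an addition of a carbon radical to an alkene that carries an acceptor group. C4-C8 is the one new bond, C8-C9 becomes single, and nothing is drawn as breaking.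

From the structures one would expect the nitrogen lone pair to donate into C4 and make that radical centre somewhat nucleophilic. That donation should lower the barrier through polar charge transfer. The forecaster expected a good match with the low-lying acceptor orbital of the acrylonitrile. The forecaster reasoned that the two flanking carbonyl groups would weaken the donation. The forecaster also reasoned that attractive contacts between the partners would be partly lost at the saddle point. The transition state should come early, with the forming bond long.

The computed geometries begin with C8-C9 of length 1.33 Å at the start of the path. How far apart are C4 and C8 in the transition state? Next come C4-C8 at 2.29 Å in the transition state and C8-C9 at 1.36 Å in the transition state. The forecast of 2.29 Å for C4-C8 turned out right to the printed digit. The opposite side of the step pairs C4-C8 at 1.55 Å at the product end with C8-C9 at 1.49 Å at the path's product end.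

How large is the barrier? The source of both energies and geometries is OrbMol v2, which is a neural network potential. The measure is gas-phase electronic energy, from the partners' complex. The step faces a 5.4 kcal/mol barrier. The blind forecast of 8.0 kcal/mol for the barrier proved 2.6 kcal/mol too high. Beyond the barrier comes a reaction energy of -22.0 kcal/mol, between the path's two minima. The barrier is counted from one arrangement and conformer of the partners, and a lower one may exist. The potential aims to copy ωB97M-V in def2-TZVPD.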